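`COc1cn(C)[c:3]([N:7]=[N+:4]=[N-:8])[n:2]1>>COc1cn(C)[c:3]2[n:7][n:4][n:8][n:2]12`

`Cn1cc(OC(F)(F)F)[n:2][c:3]1[N:7]=[N+:4]=[N-:8]>>Cn1cc(OC(F)(F)F)[n:2]2[c:3]1[n:7][n:4][n:8]2`

The pair shown is made of two reactions of a single class: from left to right as drawn, an azide-tetrazole ring closure each time.

The methoxy member and the trifluoromethoxy member share one frame. On each left-hand side stands a five-membered ring of three carbons and two nitrogens: N2, and a second nitrogen that carries a methyl group. C3 lies between these two nitrogens and bears an open azide chain, N7, N4 and N8 in that sequence, with a formal positive charge on N4 and a formal negative charge on N8. On each right-hand side stands one neutral bicyclic molecule, in which a tetrazole ring of N2, C3, N7, N4 and N8 shares the N2-C3 edge with the original five-membered ring. The right-hand side has one bond that the left-hand side lacks, N2-N8, which closes the new ring; no connection between atoms is gone. C3-N7 gains double-bond character. The one group that is changed is the substituent on the ring carbon bonded to N2: a methoxy group in the methoxy member, a trifluoromethoxy group in the trifluoromethoxy member. On both sides of each reaction this group is attached through its oxygen to that carbon, a direct neighbour of N2.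

Either member's reaction energy is a difference between the reactant and the product, each at its lowest located minimum: right-hand side less left-hand side; the level B3LYP-D3(BJ)/def2-SVP and electronic energy are common to the four reaction energies; in the solvent model no structure is relaxed again: reactants and products stand as optimised in the gas phase; lower means more negative or less positive, and a lower member is named only where the two differ by more than 1.0 kcal/mol.

In the gas phase the methoxy member shows a reaction energy of 15.4 kcal/mol, the trifluoromethoxy member one of 17.4 kcal/mol; the difference comes to 2.0 kcal/mol, and the lower value belongs to the methoxy member.

The reaction energies in a conductor-like polarizable continuum model of acetonitrile are 9.6 kcal/mol (the methoxy member) and 11.5 kcal/mol (the trifluoromethoxy member); the two differ by 1.9 kcal/mol, with the methoxy member the lower.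

The trifluoromethoxy member's reaction energy less the methoxy member's equals the energy of an exchange on paper, in which the trifluoromethoxy member's reaction runs forwards and the methoxy member's backwards.

From the gas phase to the conductor-like model of acetonitrile, -5.8 kcal/mol is the shift of the methoxy member's reaction energy and -5.9 kcal/mol that of the trifluoromethoxy member's; the difference between the two changes by 0.1 kcal/mol, from +2.0 kcal/mol to +1.9 kcal/mol.

Within the class (217 counted pairs from 176 reactions), the median shift of a reaction energy is 5.8 kcal/mol in size, the median change of a difference 0.4 kcal/mol; eight in ten differences change by 0.7 kcal/mol or less; a lower member is named in the gas phase in 57 pairs; in the conductor-like model of acetonitrile that member stays lower in 43, gives way in none, and the call is too close in 14; this pair is part of that count.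

If a further pair from the class is to be judged, take the difference in the conductor-like model of acetonitrile to be its value in the gas phase: within 0.7 kcal/mol of that value eight times out of ten; of the 57 ranked pairs the ranking survives in 43; single reaction energies are shifted at least twice as much, 5.8 kcal/mol against 0.4 kcal/mol in the median; the 0.7 kcal/mol reflects how the differences scatter, not how accurate the continuum model is.

For this pair the rule is off by 0.1 kcal/mol, a miss within the 0.7 kcal/mol that covers eight pairs in ten; the methoxy member stays the lower member, in the gas phase and in the conductor-like model of acetonitrile.

How often such an estimate holds was counted on some computed cases of the class; for further cases it may hold less often.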